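How high is the barrier when this ketone takes on hydrogen from ruthenium? We put the step on the board: `C[C:5](c1ccccc1-n1cnc2ccccc21)=[O:2].[RuH:4]<-1<-2<-3<-4<-56(<-[cH]7[cH]5[cH]4[cH]3[cH]2[cH]71)<-[NH2:3]CC[N]6S(c1ccc(C)cc1)(=O)=O>>C[C@@H:5](c1ccccc1-n1cnc2ccccc21)[OH:2].[Ru:4]1<-2<-3<-4<-5<-6(<-[cH]7[cH]2[cH]6[cH]5[cH]3[cH]47)[N](S(=O)(c2ccc(cc2)C)=O)CC[NH:3]1`, an aryl methyl ketone meeting a ruthenium hydride complex. The geometries and energies were taken from a neural network potential named OrbMol v2. We start by reading the left-hand side. What happens here is the reduction of a carbonyl group by a ruthenium hydride and the amine bound beside it. Arrows in the drawing mark ligand atoms that lend electrons to the metal, and arrows from neighbouring carbons stand for one side-on hold. At the start Ru4 carries benzene and a tosylated ethylenediamine. H4 is bonded to Ru4, and H3 is bonded to N3, the amine nitrogen on the metal. The carbonyl carbon C5 carries O2, a methyl group and a benzene ring, and that ring bears a benzimidazole, attached through nitrogen at the ortho position. On the right-hand side we find a secondary alcohol with a defined configuration at C5, beside a ruthenium amido complex. By the drawing, C5-H4 and O2-H3 form while Ru4-H4 and N3-H3 break.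

The drawing leaves us some questions. Do the partners part company at either end? Which arrangement of the aromatic ring on C5 and the ring ligand on the metal does this step take? Do hydride and proton cross in a single passage, or does the hydride go ahead alone?

We take the end points first. At the start and at the end the two drawn molecules form one complex. The aromatic ring on C5 faces the ring ligand of Ru4, and the opposite arrangement was not computed. No bond lengths are given for the start and the end, as too few were checked.

Now we turn to the saddle point and write its distances on the board. At the top Ru4-H4 measures 2.00 Å, and C5-H4 is 1.21 Å at the top. At the top N3-H3 reads 1.16 Å, and O2-H3 is 1.34 Å at the top. O2-C5 reads 1.33 Å at the top, and at the top Ru4-N3 comes to 2.08 Å. The angle Ru4-H4-C5 is 145° at the top, and the angle N3-H3-O2 is 167° at the top. The hydride still bridges metal and carbon at the saddle point, nearer to carbon, while the proton is on the move. A stop on the way, at an ion pair in which only the hydride has moved, is not ruled out by this method, and it would mean a second saddle point.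

That leaves the energies, and we set up a fresh column for them. OrbMol v2 aims to copy ωB97M-V/def2-TZVPD; a small network taught at this level on like steps corrected its electronic energies. We label the column before filling it in. Barriers are counted from the first minimum, in gas-phase electronic energy. We write down a barrier that comes to 19.4 kcal/mol. The start is one located arrangement of the partners, in one conformer, which need not be the lowest. The step ends 4.5 kcal/mol above its start, and beside it we note 14.9 kcal/mol for the reverse step. The electronic energies include no zero-point energy, and a hydrogen moves in this step. The other steps of the cycle were not computed.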